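How far along its path does the saddle point of the step `[CH2:7]=[CH:1][CH:2]=[O:3].C1CO[CH:4]=[CH:9]C1>>C1CO[C@H:4]2[O:3][CH:2]=[CH:1][CH2:7][C@H:9]2C1` lie, and where does that place it among the steps of its class?

Two bonds have to be made: C7-C9 joins the methylene end of the open-chain molecule to a ring carbon of the cyclic one, and O3-C4 joins the aldehyde oxygen to the neighbouring ring carbon. Alongside these two, C1-C2 rises to a double bond, while C7-C1, C2-O3 and C9-C4 each drop to a single bond. None of the bonds present at the start breaks outright, and every atom pair bonded in the two reactants stays bonded in the product. The two reactants are acrolein, `C=CC=O`, and a cyclic enol ether, `C1=COCCC1`, and they give the single bicyclic product `C1=CO[C@@H]2OCCC[C@@H]2C1`.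

The step drawn here, read from left to right, is a hetero-Diels-Alder reaction of a heterodiene with an alkene.

The heterodiene `[CH2:7]=[CH:1][CH:2]=[O:3]` offers the chain C7, C1, C2, O3. C7 is a methylene end with two hydrogens, C1 and C2 carry one hydrogen each, and C2 is the aldehyde carbon with O3 as its oxygen. Nothing but hydrogen sits on these four atoms. The alkene `C1CO[CH:4]=[CH:9]C1` offers C9 and C4, each with one hydrogen. C4 also bears the ring oxygen, and C9 bears a ring methylene group. That ring has six members: C4, C9, three methylene groups and one oxygen.

In the product `C1CO[C@H:4]2[O:3][CH:2]=[CH:1][CH2:7][C@H:9]2C1` a new six-membered ring runs through C4, O3, C2, C1, C7 and C9, and the old ring remains, so the two rings share the C9-C4 bond. C4 now carries two oxygens, O3 and the old ring oxygen, which makes it an acetal carbon with one hydrogen. C9 is a stereocentre too, bearing one hydrogen, C7 and the ring methylene group. C2 bears O3 and forms the double bond to C1, giving an enol ether unit, and C7 is a methylene group between C1 and C9. At the saddle point the reacting atoms C7, C1, C2, O3, C4 and C9 form a ring of six atoms, and the step is the endo one.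

How far a bond has come means the share that it has made of its change in Wiberg bond order between the path's two ends; energies are electronic, at B3LYP-D3(BJ)/def2-SVP, in the gas phase, counted from the complex of the two partners. The step has a barrier of 21.6 kcal/mol and a reaction energy of -29.0 kcal/mol. The saddle point in numbers: C7-C9 1.96 Å (bond order 0.53) and O3-C4 2.37 Å (bond order 0.18). At the saddle point the two forming bonds have come 36% of their way on the mean; its class, 165 steps computed alike, has a median of 35%, with eight of ten from 28% to 42%: this step lies inside that span. Cut in two at their median reaction energy, -29.0 kcal/mol, these steps part so: the more downhill half has its saddle points at a median of 30%, the other half at 39%: in this class the bonds have come less far at the saddle points of the more downhill steps; this step is of the more downhill half. Its class beside two others computed alike, in the order of their median reaction energies; each gives that median and the median of how far the bonds have come at the saddle points: 120 steps of the kind an epoxidation of an alkene by a peracid (the Prilezhaev reaction): -52.6 kcal/mol, 28%; this step's own class, 165 steps: -29.0 kcal/mol, 35%; 49 steps of the kind a loss of carbon monoxide from a pyrrole-2,3-dione to an imidoylketene: +39.7 kcal/mol, 75%. Of every 100 steps of this step's class 63 have the bond in C7-C9's place further along at the saddle point, 0 the one in O3-C4's place, and in 37 the two are level or no call can be made; in this step C7-C9 is the further along. Eight of ten or more of the steps of this step's class keep within 7 points of its median; allow for as much on a next step of the class; less far the more downhill that next step is. At the more reliable ωB97M-V/def2-TZVP the median reaction energy for the loss of carbon monoxide from a pyrrole-2,3-dione to an imidoylketene would be about +31 kcal/mol in place of +39.7 kcal/mol.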